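Look at the ring in `Brc1ccc([C@H:5]2[CH:7]=[CH:6][CH2:1][N:2]=[N:4]2)cc1` and read off what sits where. It is a six-membered ring. C5 carries the bromophenyl group and is bonded to N4 on one side and to C7 on the other. C7 and C6 share the ring's carbon-carbon double bond. C1 is a plain methylene group between C6 and N2, and N2 and N4 are joined by a double bond.

What has to happen for the products `[CH2:1]=[CH:6]/[CH:7]=[CH:5]\c1ccc(Br)cc1` and `[N:2]#[N:4]` to appear? C5-N4 breaks and C1-N2 breaks. C5-C7 rises to a double bond, and C6-C1 rises to a double bond. C7-C6 drops to a single bond, and N2-N4 rises to a triple bond. The two nitrogen atoms leave as one molecule, and the four carbon atoms stay as an open chain on the aryl ring.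

The saddle point and the minima on both sides were optimised at B3LYP-D3(BJ)/def2-SVP. Every other level you meet below is a single point on those geometries. A word on bookkeeping: unless something else is named, an energy here is an electronic energy at B3LYP-D3(BJ)/def2-SVP in the gas phase, and a barrier is counted from the reactant at its lowest located minimum.

How high is the barrier at the geometry's own level? The calculation finds a barrier in electronic energy above the reactant at its lowest located minimum at B3LYP-D3(BJ)/def2-SVP in the gas phase that comes to 8.5 kcal/mol. And where do the products lie? For them the same level has a reaction energy of -35.0 kcal/mol in electronic energy between the separate, relaxed molecules of the two sides at B3LYP-D3(BJ)/def2-SVP in the gas phase.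

Now the open questions. What does the number become when the dispersion term is left out, when the basis set is exchanged, and when another level is taken altogether?

Start with the dispersion term. Left out, you get a barrier in electronic energy above the reactant at its lowest located minimum at B3LYP/def2-SVP//B3LYP-D3(BJ)/def2-SVP in the gas phase that comes to 9.0 kcal/mol. By the computed difference, at B3LYP-D3(BJ)/def2-SVP, in electronic energy, the D3(BJ) dispersion term moves the barrier, counted from the reactant at its lowest located minimum, by 0.5 kcal/mol, which counts as about the same.

Next, keep the name and exchange the basis set. The result is a barrier in electronic energy above the reactant at its lowest located minimum at B3LYP-D3(BJ)/def2-TZVP//B3LYP-D3(BJ)/def2-SVP in the gas phase that comes to 7.2 kcal/mol. Put beside the starting value, in electronic energy in the gas phase, the change from B3LYP-D3(BJ)/def2-SVP to B3LYP-D3(BJ)/def2-TZVP//B3LYP-D3(BJ)/def2-SVP lowers the barrier, counted from the reactant at its lowest located minimum, by 1.3 kcal/mol. The products at this level come with a reaction energy of -41.3 kcal/mol in electronic energy between the separate, relaxed molecules of the two sides at B3LYP-D3(BJ)/def2-TZVP//B3LYP-D3(BJ)/def2-SVP in the gas phase.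

Then a new name. A single point here yields a barrier in electronic energy above the reactant at its lowest located minimum at M06-2X/def2-TZVP//B3LYP-D3(BJ)/def2-SVP in the gas phase that comes to 11.5 kcal/mol. As for the shift, in electronic energy in the gas phase, the change from B3LYP-D3(BJ)/def2-SVP to M06-2X/def2-TZVP//B3LYP-D3(BJ)/def2-SVP raises the barrier, counted from the reactant at its lowest located minimum, by 3.0 kcal/mol.

Two levels remain, one name with two basis sets. For the first of them, in electronic energy in the gas phase, the change from B3LYP-D3(BJ)/def2-SVP to ωB97X-D/def2-SVP//B3LYP-D3(BJ)/def2-SVP raises the barrier, counted from the reactant at its lowest located minimum, by 6.1 kcal/mol. For the second, in electronic energy in the gas phase, the change from B3LYP-D3(BJ)/def2-SVP to ωB97X-D/def2-TZVP//B3LYP-D3(BJ)/def2-SVP raises the barrier, counted from the reactant at its lowest located minimum, by 4.7 kcal/mol.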